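Two molecules stand on the left of the drawing and one on the right: `COCCN(C[C@H]1CCCN(C[C:6]#[CH:5])C1)S(=O)(=O)c1ccc2ccccc2c1.Fc1ccc(C[N:3]=[N+:9]=[N-:1])cc1>>COCCN(C[C@H]1CCCN(C[c:6]2[cH:5][n:1][n:9][n:3]2Cc2ccc(F)cc2)C1)S(=O)(=O)c1ccc2ccccc2c1`. As drawn, the step is a cycloaddition of an azide to a terminal alkyne that gives the 1,5-triazole. In the substrate the triple bond joins C6 to the terminal carbon C5, and C6 carries a methylene that links it to the nitrogen of a six-membered ring. In the fluorobenzyl azide the chain of three nitrogens runs from N3, which bears the benzylic methylene, through N9 to N1. The new bonds are C5-N1 and C6-N3. The product holds a new ring of five atoms.

How high should the barrier be for someone who sees only these structures? The forecaster was given the structures, the changing bonds, the method and the questions, but no number. The forecaster reasoned that the alkyne was not activated. It thought the propargylic amine substituent was only weakly withdrawing. It argued that a methylene insulated the fluorobenzyl group from the azide. The barrier should then resemble that of a simple alkyl azide with a simple alkyne. The forecaster judged that the cost of bending the azide and the alkyne would dominate it. The forecaster expected the orientation drawn here to cost slightly more than the opposite one. Contact between the naphthalene ring and the benzyl azide might be partly lost at the transition state. The forecaster judged that the flexible chains could largely keep it.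

What should the forming bonds look like at the saddle point? The forecaster expected C6-N3 to be the shorter of them and C5-N1 the longer. It reasoned that N3 carried the larger frontier orbital coefficient. The forecaster thought that the bond to this substituted nitrogen would run ahead. The forecaster reasoned that contact between the propargylic and benzylic methylenes would narrow the difference.

How high is the barrier? A neural network potential named OrbMol v2 provided both energies and geometries. The potential approximates ωB97M-V/def2-TZVPD. Geometries and energies both carry a correction from a small network taught on related steps at the potential's target DFT level. The measure is gas-phase electronic energy, from the two partners' complex. This step has a barrier that comes to 23.8 kcal/mol. The blind forecast of 23.0 kcal/mol for the barrier was 0.8 kcal/mol too low. Across the whole step the computation returns a -71.7 kcal/mol reaction energy from one end of the path to the other. A single arrangement and conformer of the partners was followed, and a lower one is not ruled out.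

How far have the bonds changed at the transition state? Bond orders (Wiberg) and charges are from GFN2-xTB. The forming bonds show a bond order of 0.29 for C5-N1 in the transition state and a bond order of 0.23 for C6-N3. The alkyne part of the same structure has a bond order of 2.58 for C5-C6. The azide part has a bond order of 1.48 for N3-N9 and a bond order of 2.03 for N9-N1. The product has C5-N1 at 1.36 Å in the path's last minimum and a C6-N3 distance of 1.35 Å at the product end.

What remains is the distance between the reacting atoms at the transition state. The optimised structure has C5-N1 of length 2.11 Å in the transition structure. The forecast of 2.22 Å for C5-N1 came out 0.11 Å too long. For the other forming bond, the computation finds C6-N3 of length 2.17 Å at the saddle point. The guess of 2.14 Å for C6-N3 proved 0.03 Å too short. The forecaster's expectation that C6-N3 would be the shorter forming bond and run ahead did not hold.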